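Which groups sit at the reacting atoms in `COC(=O)[CH:8]=[N+:5]=[N-:6].C[CH:9]=[S:1]>>COC(=O)[C@@H:8]1[N:5]=[N:6][C@H:9](C)[S:1]1`? You can read them straight off the drawing: an ester group and a hydrogen on C8, a methyl group and a hydrogen on C9. As drawn, from left to right, this step is a 1,3-dipolar cycloaddition of a diazo compound to a thiocarbonyl group.

What are the two molecules? On the left stands the diazo compound `COC(=O)[CH:8]=[N+:5]=[N-:6]`, methyl diazoacetate. Follow its chain of three atoms: C8 is doubly bonded to N5, and N5 is doubly bonded to N6. N5 carries a formal plus charge and N6 a formal minus charge. The carbonyl carbon of the ester group stands directly next to C8. Beside it stands the thiocarbonyl compound `C[CH:9]=[S:1]`, thioacetaldehyde. Its reacting bond is the double bond S1-C9, and S1 carries no other group.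

Which bonds change? The two ends of the chain, C8 and N6, each find a partner in the thiocarbonyl group. C8 takes S1, so the new bond C8-S1 forms. N6 takes C9, so the new bond N6-C9 forms. C8-N5 drops to a single bond, and S1-C9 drops to a single bond. N5-N6 is drawn double on both sides of the arrow. Does anything leave? Nothing does: every atom of both molecules stays in the product.

What is new in `COC(=O)[C@@H:8]1[N:5]=[N:6][C@H:9](C)[S:1]1`? A five-membered ring of C8, N5, N6, C9 and S1, with no formal charges left. S1 now bears both ring carbons. C8 bears the ester group, a hydrogen, N5 and S1, while C9 bears the methyl group, a hydrogen, N6 and S1, and both carbons are drawn as stereocentres.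

Counted from the separated molecules: electronic energies, gas phase, geometries from B3LYP-D3(BJ)/def2-SVP throughout. This step's barrier reads 3.8 kcal/mol at B3LYP-D3(BJ)/def2-SVP and 6.8 kcal/mol at B3LYP-D3(BJ)/def2-TZVP, a move by +3.0 kcal/mol. That move has a median of +2.9 kcal/mol in its class (30 steps computed alike) and runs from +1.9 kcal/mol to +3.8 kcal/mol in eight of ten: this step lies inside that span. A next step of this class computed alike: its barrier at B3LYP-D3(BJ)/def2-SVP plus the class's median, give or take 1.0 kcal/mol, is what to expect at B3LYP-D3(BJ)/def2-TZVP: it held in eight of ten or more of these steps. On this step itself 3.8 kcal/mol with the median added gives 6.7 kcal/mol, 0.1 kcal/mol from the 6.8 kcal/mol at B3LYP-D3(BJ)/def2-TZVP: within that allowance; with nothing added the two barriers lie 3.0 kcal/mol apart; this step is itself among the 30 steps counted.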